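Start with the bonds that have to be made and broken, and read them off the reaction as drawn, `COC(OC)[C@@H:5]([CH2:8][CH:1]=[CH2:4])[CH:6]=[CH2:3]>>COC(OC)/[CH:5]=[CH:6]/[CH2:3][CH2:4][CH:1]=[CH2:8]`: C4-C3 forms and C8-C5 breaks. As drawn, from left to right, this step is a Cope rearrangement. What is the reactant, then? You have an open chain of six carbons, running C3, C6, C5, C8, C1, C4, with a double bond between C6 and C3 at one end and a double bond between C1 and C4 at the other. C3 and C4 are the two terminal methylene carbons, and they are the atoms that have to be joined. C8 is a methylene carbon linking C5 to C1. What sits at the reacting atoms? C5 is the one substituted position of the chain: it is a stereocentre bearing one hydrogen and a dimethoxymethyl group, a carbon with two methoxy groups and a hydrogen. C6 and C1 each bear one hydrogen. And the two double bonds? C6-C3 drops to a single bond and C4-C1 drops to a single bond; C5-C6 rises to a double bond and C1-C8 rises to a double bond. At the saddle point, you find the six reacting atoms in a ring with the shape of a boat. What is new in the product? The new bond C4-C3 links two methylene carbons, and C8 is now a methylene end, doubly bonded to C1. C5 is now an alkene carbon bearing the dimethoxymethyl group and one hydrogen, and the double bond to C6 is drawn trans. On geometries from B3LYP-D3(BJ)/def2-SVP throughout: electronic energies in the gas phase, with barriers from the reactant at its lowest located minimum. From M06-2X/def2-TZVP to ωB97M-V/def2-TZVP this step's barrier goes from 43.0 kcal/mol to 45.7 kcal/mol: by +2.7 kcal/mol. For that change the class's median is +2.2 kcal/mol over 506 steps computed alike; eight of ten lie between +1.8 kcal/mol and +2.8 kcal/mol; this step lies inside that span. Add the class's median to a barrier at M06-2X/def2-TZVP: in eight of ten or more of these steps the sum lay within 0.6 kcal/mol of the barrier at ωB97M-V/def2-TZVP; on a next step of the class allow for as much. Held against this step: the sum, 45.2 kcal/mol, lies 0.5 kcal/mol from the barrier at ωB97M-V/def2-TZVP, 45.7 kcal/mol: inside the allowance.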